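Student: In the ring of `O=C1NCCO1`, which has come furthest at the transition state: the bond between the ring oxygen and the carbonyl carbon, the carbon-hydrogen bond of the neighbouring methylene group, or the new bond from that hydrogen to the carbonyl carbon?

Tutor: The reaction as drawn is `O=[C:8]1NC[CH2:6][O:4]1>>O=[CH:8]NC[CH:6]=[O:4]`. The reactant is a five-membered cyclic carbamate and the product is an open chain with a formamide group and an aldehyde group. C8-O4 breaks, C6-H6 breaks and C8-H6 forms, while C6-O4 rises to a double bond.

Bond by bond, the Wiberg order (IAO basis, at B3LYP-D3(BJ)/def2-SVP) at the reactant end of the path, then at the transition state, then at the product end: C8-H6 0.00, 0.24, 0.89; C6-H6 0.94, 0.57, 0.00; C8-O4 1.01, 0.27, 0.00; C6-O4 0.95, 1.33, 1.95.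

For the three bonds you asked about, at the transition state C8-O4, which breaks, has gone through 73% of its change in bond order, the most among the bonds that form or break, and C8-H6, which forms, through 27%, the least. Over the bonds that form or break (C8-H6, C6-H6 and C8-O4), and not over those that only change their order, the synchronicity at the transition state comes to 0.71; at 1 all of them would have gone through the same share of their change in bond order.

The IAO charges on the named atoms, at B3LYP-D3(BJ)/def2-SVP, in e, again at the reactant end of the path, the transition state and the product end: H6 0.13, 0.01, 0.08; C6 -0.04, 0.12, 0.25; O4 -0.36, -0.57, -0.35; C8 0.57, 0.52, 0.32.

O4 is the ring oxygen, placed between the carbonyl carbon and the methylene group, and it is the aldehyde oxygen of the open chain. In the calculation, O4 is more negative at the transition state than at either end of the path: by 0.21 e than at the reactant end, by 0.22 e than at the product end. C6 is the methylene carbon bonded to that oxygen, and it is the aldehyde carbon of the product. On this carbon, on the way to the transition state C6 has become more positive by 0.16 e: the largest such shift among the named atoms.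

The Wiberg orders of an atom's own changing bonds, summed at the reactant end of the path, then at the transition state, then at the product end: O4 (C8-O4 and C6-O4): 1.96, 1.60, 1.95, with its lowest value at the transition state; C6 (C6-H6 and C6-O4): 1.89, 1.90, 1.95, with less than 0.10 between the three.

Lowest at the transition state, by 0.10 or more against both ends, in 95, neither lowest nor highest by that much in 5, highest in 0: that is how the sum of the orders of an atom's changing bonds stands in every 100 named atoms, in the steps computed for this set as this one was, that have two or more such bonds and are more negative at the transition state than at either end of the path; O4 is among the 95 with the lowest sum at the transition state.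

The hydrogen H6 passes from the methylene carbon to the carbonyl carbon through a ring of four reacting atoms, and for this step the calculation gives a barrier of 91.4 kcal/mol in electronic energy above the minimum at the reactant end of the path at ωB97M-V/def2-TZVP//B3LYP-D3(BJ)/def2-SVP in the gas phase.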